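Which bonds change in this step, and what barrier does the calculation give for it: `C[c:9]1[n:6][n:4](-c2cccc(C3OCCO3)c2)[c:2](=O)[o:8]1>>C[C:9]#[N+:6][N-:4]c1cccc(C2OCCO2)c1.O=[C:2]=[O:8]`?

Two bonds have to be broken, C9-O8 and N4-C2, and none has to be made between atoms that were apart. As drawn, from left to right, this step is a loss of carbon dioxide from a 1,3,4-oxadiazol-2(3H)-one to a nitrile imine.

Let us read the reactant slowly. It holds a five-membered heterocycle. Going round that ring, the atoms run C9, N6, N4, C2, O8 and back to C9. C9 carries a methyl group and is drawn with a double bond to N6. N6 carries no substituent and is bonded to C9 and N4. N4 carries an aryl group, a benzene ring. At the position meta to N4, that benzene ring bears a saturated five-membered ring with two oxygen atoms, attached through the carbon that lies between those two oxygens. None of the atoms of this aryl group is labelled. C2 is a carbonyl carbon: it carries a doubly bonded oxygen outside the heterocycle and has single bonds to N4 and O8. O8 is the ring oxygen, bonded to C2 and C9.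

With C9-O8 and N4-C2 broken, the heterocycle is gone and two molecules stand in its place. C2-O8 rises to a double bond, which gives C2 two double bonds to oxygen in carbon dioxide. In the other molecule, C9-N6 is drawn as a triple bond, with the methyl group still on C9. N6 bears a formal positive charge, and N4, still joined to N6 and to the aryl group, bears a formal negative charge.

Electronic energies in the gas phase, barriers from the reactant at its lowest located minimum; both levels on geometries from B3LYP-D3(BJ)/def2-SVP. 54.3 kcal/mol at B3LYP/def2-SVP, 53.8 kcal/mol at B3LYP-D3(BJ)/def2-SVP: this step's barrier moves by -0.5 kcal/mol between the two. Eight of ten of the 54 steps of its class computed alike show a move between -0.1 kcal/mol and +0.2 kcal/mol, with a median of +0.1 kcal/mol: this step lies under the lower end of that span. A small median move, +0.1 kcal/mol: what counts on a next step of this class computed alike is the allowance, 0.2 kcal/mol around the barrier at B3LYP/def2-SVP with the median added: it held in eight of ten or more of these steps. For this step the sum did not come within the allowance: 54.4 kcal/mol, 0.6 kcal/mol from its barrier at B3LYP-D3(BJ)/def2-SVP; with nothing added the two barriers lie 0.5 kcal/mol apart; this step is one of the 54 steps counted.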